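A: Both reactions share one frame: a ring of four carbons that holds a carbonyl group, a double bond and a trifluoromethyl group, and in both the ring opens to a chain. The trimethylsilyl member runs `C[Si](C)(C)[C@H:5]1[C:4](=O)[CH:7]=[C:3]1C(F)(F)F>>C[Si](C)(C)/[CH:5]=[C:3](/C(F)(F)F)[CH:7]=[C:4]=O`, the cyclopropyl member `O=[C:4]1[CH:7]=[C:3](C(F)(F)F)[C@@H:5]1C1CC1>>O=[C:4]=[CH:7]/[C:3](C(F)(F)F)=[CH:5]\C1CC1`.

B: Which carbon is which?

A: C4 is the carbonyl carbon. C7 carries a hydrogen and sits between C4 and C3. C3 bears the trifluoromethyl group and is bonded to C5, which closes the ring to C4.

B: And which bonds change as drawn?

A: C4-C5 breaks. C3-C5 rises to a double bond, C7-C3 drops to a single bond and C4-C7 rises to a double bond. C4 ends with double bonds to oxygen and to C7, and C5 is the other end of the chain.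

B: What differs between the two reactions?

A: One group, the one on C5: trimethylsilyl in one member, cyclopropyl in the other. C5 is one end of the breaking bond, C4-C5, and the group stands directly on that atom.

B: Then the questions are plain. How high is the barrier in each member? What charge does C5 carry at the transition state? Does C4 differ between the members? Where does each reaction end?

A: Start with the barrier. The level is ωB97M-V/def2-TZVP//B3LYP-D3(BJ)/def2-SVP in the gas phase and the energies are given in electronic energy, unless something else is named; a barrier is counted from the minimum at the reactant end of the path. In the calculation, from the trimethylsilyl member to the cyclopropyl member the barrier in electronic energy above the minimum at the reactant end of the path at ωB97M-V/def2-TZVP//B3LYP-D3(BJ)/def2-SVP in the gas phase goes up by 6.8 kcal/mol, from 24.9 kcal/mol to 31.7 kcal/mol.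

B: Now the transition states themselves. Where does each stand on the path?

A: For this part of the question, by bond order is meant the Wiberg bond order in the IAO basis, by charge the IAO charge, at B3LYP-D3(BJ)/def2-SVP. Along the path, the transition state is central in both members.

B: The group stands on C5. What charge does that atom carry at the saddle point?

A: In the optimised structures, the charge on C5 at the transition state of the cyclopropyl member, -0.19 e, is more positive than that at the transition state of the trimethylsilyl member, -0.50 e.

B: And C4, at the other end of the breaking bond?

A: There, the charge on C4 at the transition state of the trimethylsilyl member, 0.41 e, and that at the transition state of the cyclopropyl member, 0.40 e, are about the same.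

B: Where does each step end, once the chain is open?

A: For the two opened chains, the reaction energy in electronic energy between the minima at the two ends of the path at ωB97M-V/def2-TZVP//B3LYP-D3(BJ)/def2-SVP in the gas phase for the trimethylsilyl member, -1.5 kcal/mol, is higher than that for the cyclopropyl member, -5.6 kcal/mol.

B: And the barriers at the level used for the geometries?

A: The calculation gives a 22.8 kcal/mol barrier in electronic energy above the minimum at the reactant end of the path at B3LYP-D3(BJ)/def2-SVP in the gas phase for the trimethylsilyl member. The other member has a 28.7 kcal/mol barrier in electronic energy above the minimum at the reactant end of the path at B3LYP-D3(BJ)/def2-SVP in the gas phase for the cyclopropyl member.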